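Student: When `[CH:6]#[N+:3][NH-:5].CCC/[CH:8]=[CH:1]\C>>CCC[C@H:8]1[NH:5][N:3]=[CH:6][C@H:1]1C` runs, how high is the barrier, and what does the transition state look like?

Tutor: The forecaster pictured the new bonds C6-C1 and N5-C8 forming in one kinetic step to close a five-membered ring. Read the drawing with that picture in mind. On the left, C6 is triple-bonded to N3, which carries a positive charge, and N5 beside it carries a negative charge and one hydrogen. The other molecule has a double bond between C1 and C8, with a methyl group on C1 and a propyl group on C8. On the right, the ring runs from C8 to N5, N3, C6, C1 and back to C8, which makes five atoms. C1-C8 drops to a single bond, and C6-N3 goes from a triple bond to a double bond as drawn.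

The step drawn here, read from left to right, is a 1,3-dipolar cycloaddition of a nitrile imine to an alkene. Partner A is `[CH:6]#[N+:3][NH-:5]`, which bears N3, N5 and C6, and partner B is `C/[CH:1]=[CH:8]\CCC`, which bears C1 and C8.

Now take the forecast step by step. The forecaster reasoned that the cost would lie in distorting both partners into the shape needed for overlap. It reasoned that two molecules becoming one would add a further penalty to the free energy. The forecaster concluded that the free-energy barrier should stand clear of the electronic one.

The forecaster reasoned that forming two strong bonds would release a great deal of energy, and it concluded that the transition state should come early. Both forming bonds should then still be long at that point. The forecaster judged C6 to be the more nucleophilic and more easily bent end of the three-atom chain, and it expected C6-C1 to be the shorter of the two bonds at the transition state.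

Keep those expectations in view while we go through the calculation, one question at a time.

The setting, unless another is named: free energy (harmonic, 1 atm), ωB97M-V/def2-TZVP//B3LYP-D3(BJ)/def2-SVP, the gas phase, with a barrier measured from the separated molecules.

Start with what the distortion costs. The electronic distortion energy of partner B at B3LYP-D3(BJ)/def2-SVP in the gas phase, 5.7 kcal/mol, is smaller than that of partner A, 11.8 kcal/mol. Against that stands an electronic interaction energy of -11.4 kcal/mol between the two distorted partners at the transition state at B3LYP-D3(BJ)/def2-SVP in the gas phase. The 11.8 kcal/mol of electronic energy to distort partner A, the 5.7 kcal/mol of electronic energy to distort partner B and the electronic interaction energy of -11.4 kcal/mol between them add up to the barrier of 6.1 kcal/mol in electronic energy above the separated molecules at B3LYP-D3(BJ)/def2-SVP in the gas phase. The height of the climb then comes out as a barrier of 22.2 kcal/mol at ωB97M-V/def2-TZVP//B3LYP-D3(BJ)/def2-SVP in the gas phase, in free energy (harmonic, 1 atm), above the separated molecules. The blind forecast of 25.0 kcal/mol for the barrier in free energy (harmonic, 1 atm) above the separated molecules at ωB97M-V/def2-TZVP//B3LYP-D3(BJ)/def2-SVP in the gas phase proved 2.8 kcal/mol too high. For the whole step, from the reactants to the product, there is a reaction energy of -48.6 kcal/mol at ωB97M-V/def2-TZVP//B3LYP-D3(BJ)/def2-SVP in the gas phase, in free energy (harmonic, 1 atm), between the separate, relaxed molecules of the two sides.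

One look at the orbitals is worth taking here: the gap from the HOMO of partner B to the LUMO of partner A at B3LYP-D3(BJ)/def2-SVP, 5.9 eV, is smaller than the gap from the HOMO of partner A to the LUMO of partner B at B3LYP-D3(BJ)/def2-SVP, 7.1 eV.

Turn now to the geometry of the transition state. The optimised structure has C6-C1 at 2.27 Å at the transition state. The forecast of 2.20 Å for C6-C1 proved 0.07 Å too short, which counts as a hit. On the nitrogen side of the same transition state, the structure has N5-C8 at 2.48 Å. The forecast of 2.40 Å for N5-C8 proved 0.08 Å too short, which counts as a hit. For scale, the finished ring has C6-C1 at 1.52 Å at the product end of the path and N5-C8 at 1.48 Å.

Lengths are one measure, and bond orders are another. The bond orders are of Wiberg's kind, in the IAO basis and the charges are IAO charges, at B3LYP-D3(BJ)/def2-SVP. The two new bonds carry a C6-C1 bond order of 0.27 at the transition state and an N5-C8 bond order of 0.21. Among the bonds already present, the same structure shows a C6-N3 bond order of 2.11, a C1-C8 bond order of 1.64 and an N3-N5 bond order of 1.47. Along the path the bonds change in one stage, and the calculation assigns a synchronicity of 0.87 at the transition state.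

How far along is the step at that point? C6-C1 has made 27% of its change in bond order at the transition state, and N5-C8 has made 21% of its change in bond order. The two forming bonds have made 24% of their change in bond order on average. The blind forecast that the transition state would be early holds: this is an early transition state.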